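`COc1ccccc1[C:1]1=[C:2](C#N)[C@H:4]2O[C@@H:3]1[CH:8]=[CH:9]2>>COc1ccccc1[C:1]#[C:2]C#N.o1[cH:4][cH:9][cH:8][cH:3]1`

`COC(OC)[C:1]1=[C:2](C#N)[C@H:4]2O[C@@H:3]1[CH:8]=[CH:9]2>>COC(OC)[C:1]#[C:2]C#N.o1[cH:4][cH:9][cH:8][cH:3]1`

Each of the two reactions drawn here, read from left to right, is a retro-Diels-Alder loss of an alkyne from a 7-oxanorbornadiene to a furan.

One group is swapped between the two structures. The 2-methoxyphenyl member carries a benzene ring on C1, with a methoxy group on the ring carbon next to the point of attachment. The dimethoxymethyl member carries on C1 a single carbon holding one hydrogen and two methoxy groups. Everything else is the same in both. The core is a six-membered carbon ring bridged by one oxygen atom. Around that ring run C1, C2, C4, C9, C8 and C3, and the oxygen links C3 and C4. C1-C2 is one of the two carbon-carbon double bonds, with a cyano group on C2; C8-C9 is the other, with a hydrogen on each carbon.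

In both members two bonds break, C4-C2 and C3-C1, and no new bond joins atoms that were apart. The changed group sits directly on C1, an atom that loses a bond; the cyano group sits on C2, the other end of the same double bond, which loses one too. C1-C2 rises to a triple bond, and the alkyne leaves with the changed group at one end and the cyano group at the other. The second product, the same in both reactions, is furan, a five-membered ring of four carbons and one oxygen. C3, C8, C9, C4 and the bridging oxygen make up that ring: C4-C9 and C8-C3 gain double-bond character, and C9-C8 drops to a single bond.

A gap is called only where it is larger than 1.0 kcal/mol; the barriers are told in electronic energy, all of them at B3LYP-D3(BJ)/def2-SVP; the energies in both media rest on the geometries optimised in the gas phase; both members' barriers are counted from the reactant at its lowest located minimum.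

The 2-methoxyphenyl member's barrier stands at 33.4 kcal/mol and the dimethoxymethyl member's at 31.6 kcal/mol in the gas phase: the dimethoxymethyl member has the lower one, by 1.8 kcal/mol.

In a conductor-like polarizable continuum model of toluene, the 2-methoxyphenyl member has a barrier of 33.2 kcal/mol and the dimethoxymethyl member one of 31.5 kcal/mol; the gap is 1.7 kcal/mol, and the lower barrier is the dimethoxymethyl member's.

With the change of medium the 2-methoxyphenyl member's barrier moves by -0.2 kcal/mol and the dimethoxymethyl member's by -0.1 kcal/mol; the gap, the dimethoxymethyl member's barrier less the 2-methoxyphenyl member's, goes from -1.8 kcal/mol to -1.7 kcal/mol: a move of 0.1 kcal/mol.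

For the 202 pairs counted in this class, which 157 reactions make up, a single barrier moves by a median of 0.1 kcal/mol, the gap of a pair by a median of 0.1 kcal/mol, signs left aside; eight of ten gaps keep within 0.2 kcal/mol; among the 95 pairs with a called gap in the gas phase the order is the same in the conductor-like model of toluene for 93, the other way round for none and too close to call for 2; this pair is one of those counted.

Should a further pair of this class come up, the gap in the conductor-like model of toluene is estimated as the gap in the gas phase, plus or minus 0.2 kcal/mol in eight cases of ten; a barrier by itself moves by 0.1 kcal/mol in the median, no further than a gap (0.1 kcal/mol); the 0.2 kcal/mol comes from the spread of the gaps' moves and holds nothing of the error of the continuum model.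

This pair's own move of the gap, 0.1 kcal/mol, lies within the 0.2 kcal/mol of eight in ten; the dimethoxymethyl member has the lower barrier in the gas phase and in the conductor-like model of toluene alike: the order holds.

How often such an estimate holds was counted on some computed cases of the class; for further cases it may hold less often.

With the geometries unchanged, a better level, ωB97M-V/def2-TZVP, gives gas-phase barriers of 40.5 kcal/mol for the 2-methoxyphenyl member and 40.1 kcal/mol for the dimethoxymethyl member. By those values the two barriers are too close to rank. In toluene, by the same solvent shifts as above, they become 40.3 kcal/mol for the 2-methoxyphenyl member and 40.0 kcal/mol for the dimethoxymethyl member, so there the two barriers are too close to rank.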